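The question is how high the barrier of this step stands, and which of several numbers carries that name. As drawn in `C[Si](C)(C)[C@@H:8]1[C:4](=O)[CH:5]=[C:2]1Cl>>C[Si](C)(C)/[CH:8]=[C:2](/Cl)[CH:5]=[C:4]=O`, C8 bears the trimethylsilyl group, C2 bears the chlorine and C4 bears the carbonyl oxygen. C5 lies between C4 and C2 and bears a hydrogen. The reactant has a four-membered ring. In this step C4-C8 breaks. C2-C8 rises to a double bond, C4-C5 rises to a double bond, and C5-C2 drops to a single bond.

As drawn, from left to right, this step is an electrocyclic ring opening of a cyclobutenone to a vinylketene.

The forecaster reasoned that opening the ring and gaining conjugation would pay while the ketene would cost. It expected the reaction to end mildly uphill, since the ketene and the inward-turned silyl group should not repay what the ring gives up. The forecaster judged that the silyl group would have to rotate inward, and mistakenly took this to be against its preference, though a silyl group electronically favours inward rotation in such ring openings. It reasoned from that mistaken premise that the inward turn should make the path harder. The silyl group should partly offset this by stabilising developing charge, and the chlorine should ease the barrier slightly.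

For the numbers, what follows is electronic energy at ωB97M-V/def2-TZVP on geometries from B3LYP-D3(BJ)/def2-SVP in the gas phase wherever nothing else is named, with each barrier counted from the reactant at its lowest located minimum. The calculation gives a 22.8 kcal/mol barrier in electronic energy above the reactant at its lowest located minimum at ωB97M-V/def2-TZVP//B3LYP-D3(BJ)/def2-SVP in the gas phase. The blind forecast of 29.0 kcal/mol for the barrier in electronic energy above the reactant at its lowest located minimum at ωB97M-V/def2-TZVP//B3LYP-D3(BJ)/def2-SVP in the gas phase lies 6.2 kcal/mol over the calculated value.

Now the kinds of energy. Zero-point energy is the vibrational energy that a molecule keeps even in its lowest state. With that term included, the saddle point stands at a 21.4 kcal/mol barrier in electronic energy with zero-point energy above the reactant at its lowest located minimum at ωB97M-V/def2-TZVP//B3LYP-D3(BJ)/def2-SVP in the gas phase. Enthalpy comes to a 21.4 kcal/mol barrier in enthalpy above the reactant at its lowest located minimum at ωB97M-V/def2-TZVP//B3LYP-D3(BJ)/def2-SVP in the gas phase. The harmonic treatment of free energy yields a 21.5 kcal/mol barrier in free energy (harmonic, 1 atm) above the reactant at its lowest located minimum at ωB97M-V/def2-TZVP//B3LYP-D3(BJ)/def2-SVP in the gas phase. The low modes after Grimme give a 21.5 kcal/mol barrier in free energy (low modes after Grimme, 1 atm) above the reactant at its lowest located minimum at ωB97M-V/def2-TZVP//B3LYP-D3(BJ)/def2-SVP in the gas phase. The standard state of the last entry is then changed, which gives a 21.5 kcal/mol barrier in free energy (low modes after Grimme, 1 M) above the reactant at its lowest located minimum at ωB97M-V/def2-TZVP//B3LYP-D3(BJ)/def2-SVP in the gas phase.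

The minimum at the reactant end of the path is a starting point of its own, and from it the count shows a 22.8 kcal/mol barrier in electronic energy above the minimum at the reactant end of the path at ωB97M-V/def2-TZVP//B3LYP-D3(BJ)/def2-SVP in the gas phase.

The path ends with a reaction energy of 0.8 kcal/mol in electronic energy between the minima at the two ends of the path at ωB97M-V/def2-TZVP//B3LYP-D3(BJ)/def2-SVP in the gas phase. The calculation also has a reaction energy of -0.4 kcal/mol in electronic energy between the minima at the two ends of the path at B3LYP-D3(BJ)/def2-SVP in the gas phase. The two sides show a reaction energy of -0.9 kcal/mol in electronic energy between the separate, relaxed molecules of the two sides at ωB97M-V/def2-TZVP//B3LYP-D3(BJ)/def2-SVP in the gas phase. As for the energy of the whole step, the blind forecast of 4.0 kcal/mol for the reaction energy in electronic energy between the separate, relaxed molecules of the two sides at ωB97M-V/def2-TZVP//B3LYP-D3(BJ)/def2-SVP in the gas phase lies 4.9 kcal/mol over the calculated value.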